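Student: When someone quotes the barrier of a step, which number do they mean?

Tutor: Start from the bonds in `FC(F)[C:1]#[N+:2][S-:4].N#CC/[N:8]=[CH:3]/c1ccccc1>>N#CC[N:8]1[S:4][N:2]=[C:1](C(F)F)[C@@H:3]1c1ccccc1`. C1-C3 forms and S4-N8 forms, C3-N8 drops to a single bond, and C1-N2, drawn triple on the left, stands double on the right. Both new bonds join the two molecules, and the drawn product holds a five-membered ring. As drawn, from left to right, this step is a 1,3-dipolar cycloaddition of a nitrile sulfide to an imine. This way round is computed here as a rival to the other one; whether partners of these two kinds take it in an experiment is not said here.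

Your question has several parts. How high does the saddle point stand above the two separated molecules? Does that height stay put from one kind of energy to the next? And what becomes of it when the same geometries meet another level?

To begin, energies are given in electronic energy at ωB97M-V/def2-TZVP//B3LYP-D3(BJ)/def2-SVP in the gas phase, unless something else is named, and a barrier is counted from the separated molecules. For the saddle point of this step, the calculation gives a 9.3 kcal/mol barrier in electronic energy above the separated molecules at ωB97M-V/def2-TZVP//B3LYP-D3(BJ)/def2-SVP in the gas phase.

Now walk from one kind of energy to the next. Zero-point energy comes in with a 10.2 kcal/mol barrier in electronic energy with zero-point energy above the separated molecules at ωB97M-V/def2-TZVP//B3LYP-D3(BJ)/def2-SVP in the gas phase. Enthalpy comes next, with a 9.6 kcal/mol barrier in enthalpy above the separated molecules at ωB97M-V/def2-TZVP//B3LYP-D3(BJ)/def2-SVP in the gas phase. Free energy is the following stop, and in its harmonic form the saddle point carries a 24.6 kcal/mol barrier in free energy (harmonic, 1 atm) above the separated molecules at ωB97M-V/def2-TZVP//B3LYP-D3(BJ)/def2-SVP in the gas phase. Seen from the level of the geometries, going from electronic energy to free energy (harmonic, 1 atm) at B3LYP-D3(BJ)/def2-SVP in the gas phase raises the barrier, counted from the separated molecules, by 15.3 kcal/mol.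

The treatment of low modes after Grimme gives each vibration an entropy between that of a harmonic oscillator and that of a free rotor, closer to the rotor the softer the vibration, while zero-point energy and enthalpy stay harmonic. With that treatment the calculation arrives at a 25.1 kcal/mol barrier in free energy (low modes after Grimme, 1 atm) above the separated molecules at ωB97M-V/def2-TZVP//B3LYP-D3(BJ)/def2-SVP in the gas phase.

The standard state is the last thing to change on this walk. The harmonic route then reaches a 22.7 kcal/mol barrier in free energy (harmonic, 1 M) above the separated molecules at ωB97M-V/def2-TZVP//B3LYP-D3(BJ)/def2-SVP in the gas phase. The route with the softened low modes reaches a 23.2 kcal/mol barrier in free energy (low modes after Grimme, 1 M) above the separated molecules at ωB97M-V/def2-TZVP//B3LYP-D3(BJ)/def2-SVP in the gas phase.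

Now hold the geometries still and change only the level. The barrier in electronic energy above the separated molecules in the gas phase, always with the saddle point and the minima on both sides as optimised at B3LYP-D3(BJ)/def2-SVP, comes to 3.8 kcal/mol at B3LYP-D3(BJ)/def2-SVP, 8.1 kcal/mol at M06-2X/6-31G(d), 10.8 kcal/mol at ωB97X-D/6-311+G(d,p), 12.9 kcal/mol at ωB97X-D/def2-TZVP and 9.3 kcal/mol at ωB97M-V/def2-TZVP. Each of these can also be set against the level of the geometries. Taking the first of the others, going from B3LYP-D3(BJ)/def2-SVP to M06-2X/6-31G(d)//B3LYP-D3(BJ)/def2-SVP, in electronic energy in the gas phase, raises the barrier, counted from the separated molecules, by 4.3 kcal/mol. For the next one, going from B3LYP-D3(BJ)/def2-SVP to ωB97X-D/6-311+G(d,p)//B3LYP-D3(BJ)/def2-SVP, in electronic energy in the gas phase, raises the barrier, counted from the separated molecules, by 7.0 kcal/mol. For the one after that, going from B3LYP-D3(BJ)/def2-SVP to ωB97X-D/def2-TZVP//B3LYP-D3(BJ)/def2-SVP, in electronic energy in the gas phase, raises the barrier, counted from the separated molecules, by 9.1 kcal/mol.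

Where does the step lead? The step ends with a -18.3 kcal/mol reaction energy in electronic energy between the minima at the two ends of the path at B3LYP-D3(BJ)/def2-SVP in the gas phase. It also shows a -31.2 kcal/mol reaction energy in electronic energy between the minima at the two ends of the path at ωB97M-V/def2-TZVP//B3LYP-D3(BJ)/def2-SVP in the gas phase.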